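`C1CC1[C:7]#[N+:2][O-:3].C[C:6](C)=[CH2:5]>>C[C:6]1(C)[O:3][N:2]=[C:7](C2CC2)[CH2:5]1`

`[CH:7]#[N+:2][O-:3].C[C:6](C)=[CH2:5]>>C[C:6]1(C)[O:3][N:2]=[CH:7][CH2:5]1`

Taken from left to right as drawn, each of the two reactions is a 1,3-dipolar cycloaddition of a nitrile oxide to an alkene.

One group separates the two drawings: the cyclopropyl member has a cyclopropyl ring on C7 where the hydrogen member has a hydrogen atom. On the left-hand side of each reaction there are two separate molecules. One is the nitrile oxide, a chain of C7, N2 and O3, with a triple bond between C7 and N2, a positive charge on N2 and a negative charge on O3. The other is the same alkene in both members, with its methylene end C5 double-bonded to C6 and two methyl groups on C6. On the right-hand side there is one neutral molecule, built around a five-membered ring of C7, N2, O3, C6 and C5. In both reactions the right-hand side has two new bonds, C7-C5 and O3-C6. C7-N2 is a double bond there, and C5-C6 drops to a single bond. No bond of the left-hand side is gone outright; the two formal charges are. The changed group sits directly on C7, an atom whose bonds change, on both sides: on the left at the carbon end of the nitrile oxide, on the right on the ring carbon that carries the double bond to N2 and the new bond to C5.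

The four numbers rest on the structures optimised at B3LYP-D3(BJ)/def2-SVP, on which the harmonic frequencies are computed at the same level; the level B3LYP-D3(BJ)/def2-SVP and the gas phase are common to the four reaction energies; reaction energies are ranked with their signs, the more negative being the lower, and not ranked at 1.0 kcal/mol or less apart; one definition serves both members: right-hand side less left-hand side, taken between the separate, relaxed molecules of the two sides; in the zero-point-corrected energy each molecule's electronic energy is raised by the zero-point energy of its harmonic vibrations.

For the reaction energy in electronic energy the calculation returns -45.2 kcal/mol for the cyclopropyl member and -45.0 kcal/mol for the hydrogen member: a difference of 0.2 kcal/mol, too close to call.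

The cyclopropyl member's reaction energy in the zero-point-corrected energy amounts to -41.2 kcal/mol, the hydrogen member's to -39.9 kcal/mol; the two differ by 1.3 kcal/mol, with the cyclopropyl member the lower.

The hydrogen member's reaction energy less the cyclopropyl member's equals the energy of an exchange on paper, in which the hydrogen member's reaction runs forwards and the cyclopropyl member's backwards.

The cyclopropyl member's reaction energy shifts by +4.0 kcal/mol between electronic energy and the zero-point-corrected energy; the hydrogen member's shifts by +5.1 kcal/mol; with its sign, the difference is +0.2 kcal/mol before and +1.3 kcal/mol after the change, 1.1 kcal/mol apart.

The count for this class covers 865 pairs built from 961 reactions: the median shift of a reaction energy is 3.8 kcal/mol in size, the median change of a difference 0.3 kcal/mol; eight in ten differences change by 0.6 kcal/mol or less; 624 pairs can be ranked in electronic energy, and in the zero-point-corrected energy the ranking is unchanged in 595, reversed in none and lost, as too close, in 29; the pairs counted for the class include this pair.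

If a pair is a new one of this class, the difference in the zero-point-corrected energy can be put equal to the one in electronic energy, a rule that is off by 0.6 kcal/mol or less eight times out of ten; in 595 of the 624 ranked pairs the lower member stays the same; one reaction energy alone shifts by 3.8 kcal/mol in the median, at least double the 0.3 kcal/mol of a difference; the accuracy of the harmonic treatment is not what these counts test.

Carried over unchanged, this pair's difference would be off by 1.1 kcal/mol, outside the 0.6 kcal/mol allowed; the call is too close in electronic energy; in the zero-point-corrected energy the lower reaction energy belongs to the cyclopropyl member.

How often such an estimate holds was counted on some computed cases of the class; for further cases it may hold less often.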